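The bonds to be made and broken carry their atom labels in the reaction as drawn: `COC(=O)[C:4]#[N+:9][N-:1]C.CO[C:3]#[CH:5]>>COC(=O)[c:4]1[n:9][n:1](C)[cH:5][c:3]1OC`. The step drawn here, read from left to right, is a 1,3-dipolar cycloaddition of a nitrile imine to an alkyne. Two bonds form, C4-C3 and N1-C5, and no connection between two atoms is broken. Two further bonds remain as links between the same atoms and change their drawn order: C4-N9, a triple bond in the nitrile imine, and C3-C5, the triple bond of the alkyne.

The nitrile imine `C[N-:1][N+:9]#[C:4]C(=O)OC` offers a chain of three reacting atoms, C4, N9 and N1. N9 carries the formal positive charge and N1 the formal negative charge. C4 bears a methyl ester group through its carbonyl carbon and has no other substituent. N1 bears a methyl group, and N9 is bonded to C4 and N1 alone. The alkyne `[CH:5]#[C:3]OC` is methoxyacetylene and offers two reacting atoms: C3 bears the methoxy group through its oxygen, and C5 is the terminal carbon with one hydrogen. By the labels, the ester-bearing carbon C4 joins the methoxy-bearing carbon C3, and the methylated nitrogen N1 joins the hydrogen-bearing carbon C5. The opposite pairing, C4 with C5 and N1 with C3, is not the one drawn here. The product `COC(=O)[c:4]1[n:9][n:1](C)[cH:5][c:3]1OC` is a pyrazole, a five-membered ring of three carbons and two adjacent nitrogens, with no formal charge left; in it C4 bears the ester group, C3 the methoxy group, N1 the methyl group and C5 its hydrogen.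

Electronic energies in the gas phase, barriers from the separated molecules; both levels on geometries from B3LYP-D3(BJ)/def2-SVP. 11.6 kcal/mol at M06-2X/def2-TZVP, 9.5 kcal/mol at ωB97M-V/def2-TZVP: this step's barrier moves by -2.1 kcal/mol between the two. Its class, 103 steps computed alike, has a median of -1.5 kcal/mol for that change, with eight of ten from -2.1 kcal/mol to -1.1 kcal/mol: this step lies at the lower edge of that span. For a next step of this class computed alike: add the class's median to the barrier at M06-2X/def2-TZVP and allow for 0.6 kcal/mol: so near the sum came to the barrier at ωB97M-V/def2-TZVP in eight of ten or more of these steps. Tried on this step: 10.1 kcal/mol expected, 9.5 kcal/mol found at ωB97M-V/def2-TZVP: off by 0.6 kcal/mol, inside the allowance.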